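Start with the drawing and what sits on the reacting atoms: `C/[CH:3]=[C:7](O)\[N:2]=[C:4](/N)O>>C[CH:3]1[N:2]2[C:4](N)(O)[C:7]21O`. What changes in this step is this: a carbon-carbon bond forms, a carbon-nitrogen bond forms, a carbon-carbon double bond becomes a single bond and a carbon-nitrogen double bond becomes a single bond; the class of this step holds steps that start from one molecule, taken from a public data set and computed anew, that share one pattern of such changes with it. In the steps of one class the same bonds change and the same ones share an atom; the members have at most 9 non-hydrogen atoms.

The reactant is an open chain with no ring in it, and its reacting atoms run in the order C3, C7, N2, C4. At one end, C3 carries a methyl group and one hydrogen and is double-bonded to C7. C7 carries a hydroxyl group and is singly bonded to N2, a nitrogen with no hydrogen and no substituent of its own. N2 is double-bonded to C4, the other end of this stretch, and C4 carries an amino group and a hydroxyl group. The two double bonds of the drawing thus stand on either side of the C7-N2 single bond.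

Neither new bond joins the two ends. C4-C7 forms between two carbons that each carry a hydroxyl group, and C3-N2 forms between the methyl-bearing carbon and the nitrogen. C3-C7 drops to a single bond, and so does N2-C4.

The product is bicyclic: two three-membered rings, one of C3, C7 and N2, the other of C4, C7 and N2, share the N2-C7 bond. N2 now bears three carbons, C7 bears three ring neighbours and its hydroxyl group, and C3 and C4 are saturated ring carbons.

Gas phase, electronic energies, barriers from the minimum at the reactant end of the path; the geometries come from B3LYP-D3(BJ)/def2-SVP. At B3LYP/def2-SVP this step's barrier is 85.6 kcal/mol, at B3LYP-D3(BJ)/def2-SVP 84.6 kcal/mol: a move by -1.0 kcal/mol. The 91 steps of its class computed alike show -0.4 kcal/mol in the median for that change, eight of ten between -1.6 kcal/mol and +0.5 kcal/mol: this step lies inside that span. In the median the class hardly moves, by -0.4 kcal/mol: what matters is the allowance; for a next step computed alike expect the barrier at B3LYP-D3(BJ)/def2-SVP within 1.2 kcal/mol of its barrier at B3LYP/def2-SVP plus the class's median: in the class itself that held for eight of ten or more of the steps. Taken as it is, this step's barrier at B3LYP/def2-SVP misses the one at B3LYP-D3(BJ)/def2-SVP by 1.0 kcal/mol; the sum with the median, 85.2 kcal/mol, is 0.6 kcal/mol off, within the allowance. This step belongs to the 91 steps counted.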